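Which groups sit on or next to the reacting atoms of `FC(F)[CH2:7][OH:4].C/[CH:5]=[N:9]/C>>FC(F)[CH:7]=[O:4].C[CH2:5][NH:9]C`? The alcohol `[OH:4][CH2:7]C(F)F` has its hydroxyl group, O4 with H4, on C7. C7 also bears H7, a further hydrogen and a difluoromethyl group, whose carbon carries two fluorine atoms and one hydrogen. The fluorine atoms stand on the carbon next to C7 and on none of the reacting atoms. The imine `C/[CH:5]=[N:9]/C` has a double bond between C5 and N9. C5 bears a methyl group and one hydrogen, and N9 bears a methyl group.

The step drawn here, read from left to right, is an uncatalysed transfer of two hydrogens from an alcohol to an imine.

Which atoms give up the hydrogens, and which take them up? H4 leaves O4 and H7 leaves C7, both on the alcohol. H4 goes to N9 and H7 goes to C5, both on the imine. Taken hydrogen by hydrogen, O4-H4 breaks and H4-N9 forms; H7-C7 breaks and H7-C5 forms. Two bonds form and two bonds break, all in the same step. The hydrogen on oxygen ends on nitrogen, and the hydrogen on carbon ends on carbon.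

What happens to the bonds between the heavy atoms? C7-O4 rises to a double bond. C5-N9 drops to a single bond. Each of these two atom pairs stays joined, with a change of bond order alone. The bond from C7 to the difluoromethyl carbon, the two carbon-fluorine bonds and the bonds to the methyl groups stand alike on both sides of the arrow.

What do the two molecules become? The alcohol becomes the aldehyde `[O:4]=[CH:7]C(F)F`: C7 keeps the difluoromethyl group and its further hydrogen, and O4 is now a carbonyl oxygen. The imine becomes the amine `C[CH2:5][NH:9]C`: C5 bears its methyl group and two hydrogens, the former H7 among them. With that methyl group, C5 is now part of an ethyl group on N9. N9 bears this ethyl group, its methyl group and the former H4.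

Which carbon groups flank the reacting atoms on both sides of the arrow? C7 carries the difluoromethyl group, C5 a methyl group and N9 a methyl group. Fluorine stands on the alcohol side alone.

At B3LYP-D3(BJ)/def2-SVP in the gas phase: electronic energies, counted from the complex of the two partners; a bond's progress is the share made of its change in Wiberg bond order between the path's two ends. The barrier comes to 33.1 kcal/mol, the reaction energy to +13.6 kcal/mol. The saddle point in numbers: H7-C5 1.55 Å (bond order 0.30), H4-N9 1.09 Å (bond order 0.69), H7-C7 1.26 Å (bond order 0.60) and O4-H4 1.52 Å (bond order 0.19).

On the mean the four forming and breaking bonds have come 55% of their way at the saddle point; the 76 steps of its class computed alike show a median of 52%, eight of ten between 49% and 56%: this step lies at the upper edge of that span, within a point of its end. Up to a reaction energy of +3.8 kcal/mol, their median, these steps make up the less uphill half, with saddle points at a median of 50%; the other half at 54%: in this class the bonds have come less far at the saddle points of the less uphill steps; this step is of the more uphill half. Its class beside two others computed alike, in the order of their median reaction energies; each gives that median and the median of how far the bonds have come at the saddle points: a gas-phase insertion of a singlet carbene into the O-H bond of a single alcohol molecule, 84 steps: -62.1 kcal/mol, 50%; a retro-Diels-Alder loss of dinitrogen from a 3,6-dihydropyridazine to a diene, 337 steps: -31.5 kcal/mol, 39%; this step's class, 76 steps: +3.8 kcal/mol, 52%. A next step of this step's class has 4 points to allow for around the class's median: eight of ten or more of its steps keep within that; less far the less uphill that next step is.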